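The first thought on seeing `C[Si](C)(C)C[C@@H:1]([C:9](C)=[O:5])[SiH3:2]>>C[Si](C)(C)C/[CH:1]=[C:9](\C)[O:5][SiH3:2]` concerns the silyl group and the carbonyl oxygen of the same molecule. As drawn, from left to right, this step is a 1,3-shift of a silyl group from carbon to oxygen.

On the left, the silyl group with its three hydrogens is Si2, attached to C1. C1 also bears a hydrogen and a trimethylsilylmethyl group, and it is joined to C9, which carries a methyl group and the doubly bonded O5. On the right, Si2 is attached to O5, and C1 and C9 share a double bond. Si2-O5 forms and Si2-C1 breaks, while C1-C9 rises to a double bond and C9-O5 drops to a single bond. The structures alone fix which bonds are at stake; they fix no energy and no distance.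

The forecaster pictured silicon bridging C1 and O5 at the saddle point. It reasoned that a silyl group with three hydrogens could readily expand its coordination. It judged that the methyl on C9 and the trimethylsilylmethyl group on C1 would stabilize the emerging alkene somewhat, and it thought neither group strongly activating. The forecaster concluded that the easy expansion at silicon would set the height of the barrier. The forecaster argued that a much stronger silicon-oxygen bond would replace the silicon-carbon bond, so the step should be clearly exothermic. For the saddle point it expected the silicon-carbon bond to be stretched beyond its normal length, and it expected the silicon-oxygen bond to be still long and partly formed. The forecaster inferred from the exothermicity that the transition state would be early, and it pictured the carbonyl still largely intact with C1 only partially planarized.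

Three questions stand open at this point: how high the barrier is, how long the two bonds at silicon are at the saddle point, and where the transition state stands between the two ends. The energies need a convention. Barriers are counted from the minimum at the reactant end of the path; unless something else is named they are given in electronic energy, in the gas phase, at M06-2X/def2-TZVP//B3LYP-D3(BJ)/def2-SVP. How high, then, is the barrier? The calculation gives a barrier in electronic energy above the minimum at the reactant end of the path at M06-2X/def2-TZVP//B3LYP-D3(BJ)/def2-SVP in the gas phase that comes to 23.6 kcal/mol. The blind forecast of 27.0 kcal/mol for the barrier in electronic energy above the minimum at the reactant end of the path at M06-2X/def2-TZVP//B3LYP-D3(BJ)/def2-SVP in the gas phase was 3.4 kcal/mol too high. Next comes a -15.3 kcal/mol reaction energy in electronic energy between the minima at the two ends of the path at M06-2X/def2-TZVP//B3LYP-D3(BJ)/def2-SVP in the gas phase. The path has a single stage.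

The lengths come next, beginning with the bond that breaks. The optimised structures take this bond from Si2-C1 measuring 1.91 Å at the reactant end of the path to Si2-C1 measuring 2.24 Å at the transition state. The forecast of 2.30 Å for Si2-C1 was 0.06 Å too long, which counts as a hit. The forming bond comes in with Si2-O5 measuring 1.92 Å, next to Si2-O5 measuring 1.68 Å at the product end of the path. The blind forecast of 2.00 Å for Si2-O5 at the transition state was 0.08 Å too long, which counts as a hit.

Bond orders and charges speak to the last question. The bond orders are of Wiberg's kind, in the IAO basis and the charges are IAO charges, at B3LYP-D3(BJ)/def2-SVP. The two bonds at silicon carry a bond order of 0.45 for Si2-O5 at the transition state and a bond order of 0.42 for Si2-C1. The chain of C1, C9 and O5 has a bond order of 1.33 for C1-C9 and a bond order of 1.37 for C9-O5. Among the charges there is 0.62 e on Si2 at the reactant end of the path beside 0.74 e on Si2 at the transition state. For the oxygen the pair is -0.41 e on O5 at the reactant end of the path and -0.50 e on O5 at the transition state. For the carbon the pair is -0.40 e on C1 at the reactant end of the path and -0.35 e on C1 at the transition state. How far have the bonds come? Si2-O5 stands at 55% of its change in bond order, and Si2-C1 stands at 53% of its change in bond order. On average the two forming and breaking bonds stand at 54% of their change in bond order, with a synchronicity of 0.98 at the transition state. The blind forecast that the transition state would be early does not hold: the saddle point is central.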